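Let us begin with what stands on the board, and take the methyl member to start: `C/[N+:8]([CH2-:6])=[CH:9]/C.[CH:3]#[CH:1]>>C[N:8]1[CH2:6][CH:1]=[CH:3][C@H:9]1C`. On the left we have a nitrogen, N8, joined to a methylene end, C6, and to C9, with a formal positive charge on N8 and a formal negative charge on C6; acetylene comes in as the second molecule. The acetyl member keeps all of that and alters one thing: `C/[N+:8]([CH2-:6])=[CH:9]/[C:2](C)=O.[CH:3]#[CH:1]>>C[N:8]1[CH2:6][CH:1]=[CH:3][C@@H:9]1[C:2](C)=O`. The one change sits on C9, with a methyl group in our first drawing and an acetyl group in our second. That group stands directly on a reacting atom. C9-C3 forms, and C6-C1 forms in the same step. The product is a five-membered ring with one nitrogen in it.

Here is how a forecaster reasoned, seeing only the structures. The forecaster pictured the ylide as a three-atom system whose reactivity toward acetylene would depend on how high its filled frontier orbital would lie and how much stabilization it would give up at the transition state. A methyl group on C9 was expected to be a weak donor that would nudge that orbital up and leave little to lose. The forecaster reasoned that an acetyl group would draw charge onto oxygen, lower that orbital and stabilize the starting dipole. That stabilization was expected to be partly forfeited as C9 bonded to C3, and the lowered orbital should pair less well with the empty orbital of acetylene. The forecaster concluded that the methyl member would have the lower barrier, and it judged how wide the gap would be.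

For the energies, unless something else is named, barriers are counted from the separated molecules and given in electronic energy, in the gas phase, at ωB97M-V/def2-TZVP//B3LYP-D3(BJ)/def2-SVP. The blind forecast that the methyl member would have the lower barrier holds: the barrier in electronic energy above the separated molecules at ωB97M-V/def2-TZVP//B3LYP-D3(BJ)/def2-SVP in the gas phase for the acetyl member, 5.9 kcal/mol, is higher than that for the methyl member, 1.2 kcal/mol. On the width of the gap, the blind forecast of 3.0 kcal/mol for the gap by which the methyl member would lie below the other, both barriers taken in electronic energy above the separated molecules at ωB97M-V/def2-TZVP//B3LYP-D3(BJ)/def2-SVP in the gas phase, came out 1.7 kcal/mol too small, which counts as a hit. In the calculation, the barrier in electronic energy above the separated molecules at ωB97M-V/def2-TZVP//B3LYP-D3(BJ)/def2-SVP in the gas phase of the methyl member lies 4.7 kcal/mol below that of the acetyl member. A second pair of barriers belongs on the board: the barrier in electronic energy above the separated molecules at B3LYP-D3(BJ)/def2-SVP in the gas phase for the methyl member, -1.2 kcal/mol, is lower than that for the acetyl member, 2.9 kcal/mol.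

Now we look at each transition state in turn. In the acetyl member it is s-cis, with the carbonyl oxygen on the same side of its bond to C9 as the double bond C9-N8. Before we read any charges, the charges are IAO charges and the bond orders are of Wiberg's kind, in the IAO basis, at B3LYP-D3(BJ)/def2-SVP. Where do the two saddle points lie on the path? The transition state is early in both members. We start at the atom that carries the change: the charge on C9 at the transition state of the methyl member, -0.13 e, is more positive than that at the transition state of the acetyl member, -0.19 e. Across the bond being made, the charge on C3 at the transition state of the methyl member, -0.25 e, is more negative than that at the transition state of the acetyl member, -0.22 e.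

We turn to the two forming bonds. C6-C1 and C9-C3 are about equally far along at the transition state of the methyl member. For the evenness of the change, the synchronicity at the transition state of the acetyl member, 0.81, is smaller than that at the transition state of the methyl member, 0.98. Two further quantities go on the board as a pair: the two members are about the same in the mean share of their change in bond order that the two forming bonds have made and the charge on C1, all at the transition state.

Where does each step end? The reaction energy in electronic energy between the separate, relaxed molecules of the two sides at ωB97M-V/def2-TZVP//B3LYP-D3(BJ)/def2-SVP in the gas phase for the acetyl member, -72.0 kcal/mol, is higher than that for the methyl member, -86.0 kcal/mol.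

That leaves C6, the methylene end, joined to C9 through N8. The charge on C6 at the transition state of the acetyl member, -0.21 e, is more positive than that at the transition state of the methyl member, -0.32 e. Does the charge on C6 at the transition state go along with the barrier here?

In this pair the lower barrier in electronic energy above the separated molecules at ωB97M-V/def2-TZVP//B3LYP-D3(BJ)/def2-SVP in the gas phase goes with the more negative charge on C6 at the transition state.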